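I have one step in front of me: `C[S:8][O:9][C:5]1([C:3]#[C:2]C2CC2)CCCC1>>C[S@:8](=[O:9])[C:2](C1CC1)=[C:3]=[C:5]1CCCC1`. The forecaster thought at once of C5-O9 as a weak bond to a tertiary centre. The step drawn here, read from left to right, is a [2,3]-sigmatropic rearrangement of a propargylic sulfenate to an allenyl sulfoxide.

I read the drawing next, atom by atom. O9 links S8 to C5. S8 carries the methyl group. C5 is a carbon of the five-membered ring and also bears C3. C3 is joined to C2 by the triple bond, and C2 bears the cyclopropyl group. Now the right-hand side. C5-O9 breaks. C2-S8 forms. C2-C3 drops to a double bond, C3-C5 rises to a double bond, and O9-S8 rises to a double bond. C2, C3 and C5 now make the allene chain. The methyl group stays on S8, and the drawing leaves both carbon rings as they were. At the saddle point the reacting atoms close a ring of five atoms: C2, C3, C5, O9 and S8.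

Back to the forecaster. The forecaster concluded that the step would be clearly exothermic, with the oxygen ending up strongly bound in a sulfinyl group. It reasoned that this drive and the weak bond should keep the barrier down. It concluded that the transition state would be early. It expected C2-S8 to stay long there, with sulfur only starting to engage the triple bond. It expected C5-O9 to be stretched but still unsevered.

My job now is the calculation. I need the convention in place. The level is ωB97X-D/def2-TZVP//B3LYP-D3(BJ)/def2-SVP in the gas phase, the energies are given in electronic energy and a barrier is counted from the minimum at the reactant end of the path, unless something else is named.

I fix the two ends of the path: the calculation has a reaction energy that comes to -3.6 kcal/mol between the minima at the two ends of the path, in electronic energy at ωB97X-D/def2-TZVP//B3LYP-D3(BJ)/def2-SVP in the gas phase. Is there anything lying between them? The path runs in one stage.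

Does the medium move the climb? The barrier, counted from the reactant at its lowest located minimum, moves by 0.1 kcal/mol on the way from the gas phase into the SMD (solvation model based on density) continuum model of acetonitrile, at B3LYP-D3(BJ)/def2-SVP, in electronic energy: the two values count as about the same. The barrier, counted from the reactant at its lowest located minimum, moves by 0.0 kcal/mol on the way from the gas phase into the SMD (solvation model based on density) continuum model of toluene, at B3LYP-D3(BJ)/def2-SVP, in electronic energy: the two values count as about the same.

Now the height, level by level. The barrier in electronic energy above the minimum at the reactant end of the path in the gas phase, always with the saddle point and the minima on both sides as optimised at B3LYP-D3(BJ)/def2-SVP, comes to 19.3 kcal/mol at B3LYP-D3(BJ)/def2-SVP, 18.3 kcal/mol at B3LYP-D3(BJ)/6-31G(d), 21.2 kcal/mol at PBE0-D3(BJ)/def2-SVP, 26.8 kcal/mol at ωB97X-D/def2-SVP and 21.6 kcal/mol at ωB97X-D/def2-TZVP. The blind forecast of 17.0 kcal/mol for the barrier in electronic energy above the minimum at the reactant end of the path at ωB97X-D/def2-TZVP//B3LYP-D3(BJ)/def2-SVP in the gas phase lies 4.6 kcal/mol under the calculated value.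

On to the geometry. I start with the bond that breaks. The reactant end has a C5-O9 distance of 1.45 Å at the reactant end of the path. The saddle point has a C5-O9 distance of 2.03 Å at the transition state. The forecast of 2.00 Å for C5-O9 is 0.03 Å shorter than the calculated value and counts as a hit.

Now the bond that forms. The product end has a C2-S8 distance of 1.86 Å at the product end of the path. The saddle point has a C2-S8 distance of 2.44 Å at the transition state. The forecast of 2.45 Å for C2-S8 is 0.01 Å longer than the calculated value and counts as a hit.

Lengths alone leave me short, so I go to the electrons. By bond order is meant the Wiberg bond order in the IAO basis, by charge the IAO charge, at B3LYP-D3(BJ)/def2-SVP.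

Charges come in pairs, one atom at a time. S8 carries 0.32 e on S8 at the reactant end of the path and 0.64 e on S8 at the transition state. O9 carries -0.52 e on O9 at the reactant end of the path and -0.71 e on O9 at the transition state. C5 carries 0.22 e on C5 at the reactant end of the path and 0.13 e on C5 at the transition state.

Now the bond orders at the saddle point. The two bonds drawn as changing stand at a bond order of 0.30 for C2-S8 and a bond order of 0.37 for C5-O9. The chain and the sulfur-oxygen link show a bond order of 1.39 for C3-C5, a bond order of 1.13 for O9-S8 and a bond order of 2.34 for C2-C3.

How far along is each bond? C2-S8 has made 38% of its change in bond order. C5-O9 has made 60% of its change in bond order. On average the two forming and breaking bonds stand at 49% of their change in bond order. The saddle point also has a synchronicity of 0.78 at the transition state.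

One question remains, the place of the saddle point on the path. The blind forecast that the transition state would be early does not hold: the transition state is central.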